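`C[C:3]([CH:2]=[CH2:8])=[CH2:4].Fc1c(F)c(F)c(C[CH:6]=[O:7])c(F)c1F`

Each diene in this series carries one group on C3, and that carbon is bonded directly to C4, one of the two diene ends that take up a new bond. The other end, C8, is a methylene end joined to C2, which bears only hydrogen, and it stands two bonds away from the varied group. For the methyl member the reaction as drawn is `C[C:3]([CH:2]=[CH2:8])=[CH2:4].Fc1c(F)c(F)c(C[CH:6]=[O:7])c(F)c1F>>C[C:3]1=[CH:2][CH2:8][C@@H:6](Cc2c(F)c(F)c(F)c(F)c2F)[O:7][CH2:4]1`. The other three dienes are `C=CC(=C)F`, `C=CC(=C)C(F)(F)F` and `C=CC(=C)Br`, and all four meet the same aldehyde, `[O:7]=[CH:6]Cc1c(F)c(F)c(F)c(F)c1F`. In that aldehyde the carbonyl carbon C6 bears one hydrogen and a methylene group leading to a ring with five fluorine atoms.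

Two bonds form, C8-C6 and C4-O7. C2-C3 rises to a double bond, while C6-O7, C8-C2 and C3-C4 each drop to a single bond. The new ring of the product holds six atoms, one of them oxygen, and the varied group ends up on a ring carbon next to the methylene carbon C4. At the transition state the reacting atoms form a ring of six atoms. The members differ only in the group on C3: methyl and trifluoromethyl attach through carbon, fluoro and bromo through a halogen atom.

From the structures one would expect the carbonyl group to accept electrons from the diene, and the barrier would drop as the diene became a better donor toward C6. The forecaster reasoned that the methyl group would raise the occupied frontier orbital of the diene and ease the attack of C8 on the carbonyl carbon. The methyl member should then have the lowest barrier. The forecaster judged that the bromo group would leave the diene close to the unsubstituted case, and that it would come second. The forecaster argued that the fluoro group would donate weakly through its lone pair and withdraw strongly through the bonds, and that this diene would come third. The trifluoromethyl group was thought to be purely withdrawing, and its diene should be the poorest partner for the carbonyl group, with the highest barrier of the four.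

For the numbers that now enter, energies are given in electronic energy at ωB97M-V/def2-TZVP//B3LYP-D3(BJ)/def2-SVP in the gas phase and a barrier is counted from the separated molecules, unless something else is named. The blind forecast that the barriers would rise in the order the methyl member, the bromo member, the fluoro member and the trifluoromethyl member does not hold: in rising order of the barrier in electronic energy above the separated molecules at ωB97M-V/def2-TZVP//B3LYP-D3(BJ)/def2-SVP in the gas phase: the trifluoromethyl member, 21.3 kcal/mol; the bromo member, 23.7 kcal/mol, and the methyl member, 24.6 kcal/mol, about the same; the fluoro member, 27.0 kcal/mol. Across the four members the calculation gives a range of 5.7 kcal/mol between the lowest and the highest value of the barrier in electronic energy above the separated molecules at ωB97M-V/def2-TZVP//B3LYP-D3(BJ)/def2-SVP in the gas phase in the series.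

Now the reaction energies. In the calculation, in rising order of the reaction energy in electronic energy between the separate, relaxed molecules of the two sides at ωB97M-V/def2-TZVP//B3LYP-D3(BJ)/def2-SVP in the gas phase: the trifluoromethyl member, -31.3 kcal/mol; the bromo member, -30.0 kcal/mol, and the methyl member, -29.8 kcal/mol, about the same; the fluoro member, -27.0 kcal/mol. Does the reaction energy go along with the barrier here?

Among the four members, in every pair that differs in both, the lower barrier in electronic energy above the separated molecules at ωB97M-V/def2-TZVP//B3LYP-D3(BJ)/def2-SVP in the gas phase goes with the lower reaction energy between the separate, relaxed molecules of the two sides.

How far apart are the atoms of each new bond at the transition state? For the carbon-carbon bond, in rising order of the length of C8-C6 at the transition state: the fluoro member, 1.99 Å; the methyl member, 2.03 Å, and the bromo member, 2.06 Å, about the same; the trifluoromethyl member, 2.12 Å. Does the C8-C6 distance go along with the barrier?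

Among the four members, in every pair that differs in both, the lower barrier in electronic energy above the separated molecules at ωB97M-V/def2-TZVP//B3LYP-D3(BJ)/def2-SVP in the gas phase goes with the longer C8-C6 distance at the transition state.

The other new bond closes on the oxygen atom. In the optimised structures, in rising order of the length of C4-O7 at the transition state: the trifluoromethyl member, 2.00 Å, and the bromo member, 2.01 Å, about the same; the fluoro member, 2.06 Å, and the methyl member, 2.07 Å, about the same. Does the C4-O7 distance go along with the barrier?

Among the four members, in every pair that differs in both, the lower barrier in electronic energy above the separated molecules at ωB97M-V/def2-TZVP//B3LYP-D3(BJ)/def2-SVP in the gas phase goes with the shorter C4-O7 distance at the transition state; in two further pairs the barrier differs though that distance does not.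

The transition state as a whole comes next. For this and for the atoms' charges, the charges are IAO charges and the bond orders are of Wiberg's kind, in the IAO basis, at B3LYP-D3(BJ)/def2-SVP. Position on the path is the matter to settle, and the transition state is central in all four members. Within one member the two new bonds can also be compared: at the transition state of the fluoro member, C4-O7 is less advanced than C8-C6.

The charges on the atoms of the carbon-oxygen bond remain to be read, member by member. The carbon end C4 carries -0.13 e on C4 at the transition state of the methyl member and -0.13 e on C4 at the transition state of the bromo member. The same atom carries -0.17 e on C4 at the transition state of the fluoro member and -0.11 e on C4 at the transition state of the trifluoromethyl member. The oxygen atom of the aldehyde bears -0.45 e on O7 at the transition state of the methyl member and -0.43 e on O7 at the transition state of the bromo member. In the remaining two dienes' cases it bears -0.44 e on O7 at the transition state of the fluoro member and -0.42 e on O7 at the transition state of the trifluoromethyl member.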